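`c1cc[c:1]([O:9]/[CH:4]=[N:8]/C2CC2)cc1>>c1cc[c:1]([N:8](C2CC2)[CH:4]=[O:9])cc1`

`Fc1ccccc1/[N:8]=[CH:4]/[O:9][c:1]1ccccc1>>Fc1ccccc1[N:8]([CH:4]=[O:9])[c:1]1ccccc1`

As drawn, from left to right, either reaction is a Chapman rearrangement.

The single change between the two structures is the group on N8: the cyclopropyl member has a cyclopropyl group there, and the 2-fluorophenyl member has a 2-fluorophenyl group. The cyclopropyl group is a saturated ring of three carbons, attached through one of them. The 2-fluorophenyl group is a benzene ring of six carbons, attached through one of them, with fluorine on an adjacent ring carbon. The rest of each reactant is the same chain: an unsubstituted phenyl ring bonded through C1 to O9, O9 bonded to C4, and C4, which bears one hydrogen, double-bonded to N8. In both members the bond C1-N8 forms and the bond C1-O9 breaks, and the phenyl ring ends up on nitrogen. In the same step, C4-N8 drops to a single bond and O9-C4 rises to a double bond. The changed group stands directly on N8, an atom of the new bond, and its own bond to N8 is neither formed nor broken. The fluorine of the 2-fluorophenyl member lies three bonds from N8. Each product is a formamide, in which C4 keeps its hydrogen and O9 is the carbonyl oxygen. N8 carries C4, C1 and the changed group.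

At 1.0 kcal/mol or less a gap counts as too close to call; the numbers compared are barriers at B3LYP-D3(BJ)/def2-SVP in the gas phase; the geometries come from B3LYP-D3(BJ)/def2-SVP for both kinds of energy, the harmonic frequencies from the same level; both members' barriers are counted from the reactant at its lowest located minimum; for the free energies every molecule counts as an ideal gas at 1 atm and 298.15 K.

The barriers in electronic energy are 46.5 kcal/mol for the cyclopropyl member and 43.1 kcal/mol for the 2-fluorophenyl member; the gap is 3.4 kcal/mol, and the lower barrier is the 2-fluorophenyl member's.

In free energy, the cyclopropyl member has a barrier of 44.7 kcal/mol and the 2-fluorophenyl member one of 42.6 kcal/mol; the gap is 2.1 kcal/mol, and the lower barrier is the 2-fluorophenyl member's.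

The barriers move by -1.8 kcal/mol for the cyclopropyl member and by -0.5 kcal/mol for the 2-fluorophenyl member between electronic energy and free energy; the 2-fluorophenyl member's barrier less the cyclopropyl member's makes a gap of -3.4 kcal/mol before the change and of -2.1 kcal/mol after, a move of 1.3 kcal/mol.

Across 178 counted pairs of 132 reactions in this class, a single barrier moves by a median of 1.0 kcal/mol, the gap of a pair by a median of 0.5 kcal/mol, signs left aside; eight of ten gaps stay within 0.9 kcal/mol; counted over the 99 pairs whose gap is called in electronic energy: the same order in free energy in 79, the other order in none, too close to call in 20; this pair is one of those counted.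

Should a further pair of this class come up, take the gap in electronic energy as the estimate of the gap in free energy, usually to within 0.9 kcal/mol; a barrier by itself moves by 1.0 kcal/mol in the median, at least twice as far as a gap (0.5 kcal/mol); the 0.9 kcal/mol comes from the spread of the gaps' moves and says nothing of the error of the harmonic treatment.

Worked on this pair: a move of 1.3 kcal/mol, beyond the allowance of 0.9 kcal/mol; the order of the two holds, with the 2-fluorophenyl member the lower in electronic energy as in free energy.

How often such an estimate holds was counted on some computed cases of the class; for further cases it may hold less often.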